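Begin with the drawn structures: `[C@@H]12[C@H]([C@H:8](CC[C@H]1O)O)[C@@H]([C@H]([C@@H](O)[C@@H]2O)O)O.c1c2C([N:7]([O:6])C(=O)c2ccc1)=O>>[C:8]1(O)CC[C@@H](O)[C@@H]2[C@@H](O)[C@H](O)[C@@H]([C@H]([C@H]21)O)O.[OH:6][N:7]1C(c2c(C1=O)cccc2)=O`. On the left stand the substrate, two fused six-membered rings carrying hydroxyl groups, and the phthalimide oxyl, with its radical oxygen O6 bonded to N7. C8 bears a hydroxyl group and H8. On the right, the former H8 is bonded to O6 and C8 is a carbon radical. What has to change? The C8-H8 bond breaks and the H8-O6 bond forms. This is a hydrogen atom transfer to the phthalimide N-oxyl radical.

Now put yourself in the forecaster's place. The forecaster saw the structures, the bonds that change, the method and what was asked, but no number. What should make this step easy? The forecaster reasoned that the lone pair on the C8 hydroxyl oxygen would stabilise the developing radical and weaken the C8-H8 bond. The forecaster argued that the electrophilic oxyl and the electron-rich carbon should allow some charge transfer, which would lower the barrier. And what should make it harder? The forecaster thought that some attraction between the hydroxyl groups and the imide would be given up when O6 turns toward H8. The C8 hydroxyl group might also need to rotate. Those opposing effects should fix the height of the barrier.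

What about the geometry? The forecaster reasoned that the C8-H8 bond should be slightly stronger than the H8-O6 bond. It thought the imide would make that oxygen-hydrogen bond relatively weak. The strengths of C8-H8 and H8-O6 should therefore be close, and H8 should sit near the centre between C8 and O6. The forecaster also argued that the oxygen distance should be the shorter one, since bonds to oxygen are intrinsically shorter.

Now for the calculation. For everything that comes next, the scale is gas-phase electronic energy, from the two partners' complex. The source of energies and structures is OrbMol v2, which is a neural network potential. The potential aims to copy ωB97M-V with def2-TZVPD. Every electronic energy carries a correction from a small network trained on similar steps at the potential's target DFT level.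

How high is the climb? The computation shows an activation barrier of 16.9 kcal/mol. The blind forecast of 12.0 kcal/mol for the barrier came out 4.9 kcal/mol too low. And the step as a whole? Here you have a reaction energy that comes to 9.8 kcal/mol from start to end of the path, the products staying together as one complex. At this level, and from complex to complex, the step is further uphill than the forecaster's guess of close bond strengths would suggest. The barrier is counted from a single arrangement and conformer of the partners, and a lower one may exist.

Turn to the structures again, beginning with the oxyl partner. The N7-O6 bond shows N7-O6 measuring 1.25 Å in the path's first minimum, an N7-O6 distance of 1.32 Å at the transition state and an N7-O6 distance of 1.36 Å at the end of the path.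

What happens at the carbon? The reactant has C8-H8 at 1.10 Å at the reactant end of the path, and the saddle point shows C8-H8 at 1.29 Å at the transition state. The forecast of 1.29 Å for C8-H8 was right to the printed digit.

And at the oxygen? The product has H8-O6 at 0.99 Å at the path's end, and the saddle point shows H8-O6 of length 1.27 Å in the transition structure. The forecast of 1.21 Å for H8-O6 ended up 0.06 Å too short. The electronic energies hold no zero-point energy, and a hydrogen moves in this step. A hydrogen bond that is not drawn joins a hydroxyl hydrogen that stays on its atom to a carbonyl oxygen (two bonds from N7) at all three points.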